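`C=C(O)[C:5](N)([O:8]C)[NH:6][CH3:4]`

Look at C5, and you have the single change between today's two structures. In `C=C(O)[C:5](N)([O:8]C)[NH:6][CH3:4]` C5 carries a 1-hydroxyvinyl group; in `C[O:8][CH:5](N)[NH:6][CH3:4]` the same position carries hydrogen. Everything else on C5 is shared: an amino group, the methoxy oxygen O8, and N6 with its methyl carbon C4.

What happens in the step? Read it off `C=C(O)[C:5](N)([O:8]C)[NH:6][CH3:4]>>[H]/[N:6]=[C:5](\N)C(=C)O.C[O:8][CH3:4]`. C4-O8 forms, C4-N6 breaks, and the bond between C5 and O8 breaks. The products are dimethyl ether and an amidine in which C5-N6 rises to a double bond. At the transition state the reacting atoms C4, N6, C5 and O8 form a ring of four atoms. Where does the varied group sit, then? Directly on a reacting atom, the one that gives up its oxygen.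

That leaves you with questions. How high is the barrier in each member? Which bonds have changed furthest at each saddle point? What charge sits on C5, N6 and O8 there?

A word on conventions comes before any energy: barriers are counted from the reactant as the data set optimised it on its own; unless something else is named they are given in electronic energy, in the gas phase, at B3LYP-D3/TZVP. The energies are the RGD1 data set's own, at B3LYP-D3/TZVP; the set assigned each saddle point to its reaction with a trained classifier and reports no path followed from any of them at a DFT level; bond orders and charges are ours, at B3LYP-D3(BJ)/def2-SVP on the data set's geometries. Now the barriers: from the hydrogen member to the 1-hydroxyvinyl member the barrier in electronic energy at B3LYP-D3/TZVP in the gas phase (above the reactant as the data set optimised it on its own) goes down by 6.8 kcal/mol, from 85.2 kcal/mol to 78.4 kcal/mol.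

Turn to the saddle points, and note that the charges are IAO charges and the bond orders are of Wiberg's kind, in the IAO basis, at B3LYP-D3(BJ)/def2-SVP on the data set's geometries. The group stands on C5. The bond to ask about next is the one from C5 to O8. In the 1-hydroxyvinyl case, O8-C5 is further along than C4-O8 at the transition state of the 1-hydroxyvinyl member, and at the transition state of the 1-hydroxyvinyl member, C4-N6 is less advanced than O8-C5. And with hydrogen on C5? There C5-O8 is further along than C4-O8 at the transition state of the hydrogen member, and at the transition state of the hydrogen member, C4-N6 is less advanced than C5-O8.

Where does each saddle point lie between its two sides? By the computed bond orders, the transition state is late in both members. For several further measures, the two members are about the same in the mean share of their change in bond order that the three forming and breaking bonds have made, the charge on C4 and the synchronicity, all at the transition state.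

Now the charges, atom by atom. What does C5 carry? The analysis says that the charge on C5 at the transition state of the hydrogen member, 0.21 e, is more negative than that at the transition state of the 1-hydroxyvinyl member, 0.34 e. Its neighbour N6 comes next: the charge on N6 at the transition state of the hydrogen member, -0.42 e, is more positive than that at the transition state of the 1-hydroxyvinyl member, -0.45 e. The departing oxygen has a charge of -0.58 e on O8 at the transition state of the 1-hydroxyvinyl member, set beside a charge of -0.60 e on O8 at the transition state of the hydrogen member.

One question remains: what does each member's product side look like in energy? For the two product pairs, the reaction energy in electronic energy at B3LYP-D3/TZVP in the gas phase (between the molecules of the two sides, each as the data set optimised it on its own) for the hydrogen member, 11.0 kcal/mol, is higher than that for the 1-hydroxyvinyl member, 4.7 kcal/mol.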